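I start at the reactant end of the path and read the drawing. The step is `O=[CH:2][C:1]1([CH3:7])CC1>>C1C[C:1]1=[CH2:7].O=[CH2:2]`. I take the reactant on its own: `O=[CH:2][C:1]1([CH3:7])CC1`. C1 is a ring atom of a three-membered ring. C1 has no hydrogen. It holds two substituents. One is a methyl group, with C7 as its carbon and H7 as one of its three hydrogens. The other is an aldehyde group, with C2 as its carbon. The two remaining ring carbons carry no labels.

Now the products. One is `C1C[C:1]1=[CH2:7]`: the ring is still there, and C1 carries a methylene end, C7, by a double bond. The other is `O=[CH2:2]`: a small molecule in which C2 holds the former H7 in the place of C1.

I list what has to happen. H7 leaves C7, so C7-H7 breaks. H7 arrives on C2, so C2-H7 forms. C2 parts from C1, so C1-C2 breaks. C7-C1 rises to a double bond. I count two bonds that break, one that forms, and one that gains order. C2 and C7 both sit on C1, and H7 travels from C7 to C2, so the reacting atoms C1, C2, C7 and H7 form a ring of four atoms at the transition state.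

Four things are open. How many stages does the path have? Where on it does the transition state lie? How high is the climb? And do the bonds change together or one after the other?

Before I answer, I fix the terms of the calculation. Energies are given in electronic energy at B3LYP-D3(BJ)/def2-SVP in the gas phase, unless something else is named, and a barrier is counted from the minimum at the reactant end of the path. Also, the bond orders are of Wiberg's kind, in the IAO basis.

I take the stages first. The path has a single stage. Next, the place of the saddle point. The transition state lies at 48% of the stretch of the path in which the bonds change, and judged by how far the bond changes have come, the transition state is late. Now the height. This step has a barrier in electronic energy above the minimum at the reactant end of the path at B3LYP-D3(BJ)/def2-SVP in the gas phase that comes to 89.8 kcal/mol. Beside it stands a barrier in electronic energy above the minimum at the reactant end of the path at ωB97M-V/def2-TZVP//B3LYP-D3(BJ)/def2-SVP in the gas phase that comes to 92.8 kcal/mol.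

I walk forward now, to the molecule in the middle of the change. My eye is on three bonds at once: the one H7 is losing, the one H7 is gaining, and the one that holds the aldehyde carbon on the ring. 50% into the stretch of the path in which the bonds change, the electronic energy at B3LYP-D3(BJ)/def2-SVP in the gas phase stands at 89.7 kcal/mol above the minimum at the reactant end of the path; C2-H7 is 1.22 Å long (bond order 0.68), C7-H7 is 1.75 Å long (0.17), C1-C2 is 1.74 Å long (0.60).

Now the order. I take C1-C2 as my reference. What of C2-H7 against it? Along the path C2-H7 changes before C1-C2. And C7-H7 against it? Along the path C1-C2 lags behind C7-H7.

I go on to where C1 and C2 part company. I look at the gap between them, and at the former H7 on C2. 94% into the stretch of the path in which the bonds change, the electronic energy at B3LYP-D3(BJ)/def2-SVP in the gas phase stands at 62.9 kcal/mol above the minimum at the reactant end of the path; C2-H7 is 1.12 Å long (bond order 0.89), C7-H7 is 2.20 Å long (0.01), C1-C2 is 2.16 Å long (0.16). At 94% of that stretch the path is not yet at its end: the energy there lies 19.8 kcal/mol above the minimum at the product end of the path. The step has a reaction energy in electronic energy between the minima at the two ends of the path at B3LYP-D3(BJ)/def2-SVP in the gas phase that comes to 43.1 kcal/mol.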